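Student: Which bonds are made and broken in `C[c:8]1[n:6][n:4][cH:5][n:3][n:2]1.c1cncc([C:9]#[CH:1])c1>>C[C@@:8]12[N:6]=[N:4][C@@H:5]([N:3]=[N:2]1)[C:9](c1cccnc1)=[CH:1]2`, what barrier does this step have, and what do I allow for on a next step of its kind?

Tutor: Two bonds have to be made, C8-C1 and C5-C9, and every atom keeps the neighbours it has, so the step breaks none. The step drawn here, read from left to right, is a Diels-Alder reaction of an azine with an alkyne. The azine is a six-membered ring running C8, N6, N4, C5, N3, N2 and back to C8, with four nitrogens and two carbons. C8 carries a methyl group and C5 carries a hydrogen, and these two ring carbons stand opposite each other. The alkyne is terminal: C1 carries a hydrogen, and C9 carries a pyridine ring, joined through a ring carbon that has one carbon between it and the ring nitrogen. Within the azine ring, C8-N2, C8-N6, N3-C5 and N4-C5 each drop to a single bond, and N2-N3 and N6-N4 each rise to a double bond. C1-C9, a triple bond in the alkyne, is a double bond in the product. New in the product is a bicyclic cage with C8 and C5 as bridgeheads, linked by three bridges of two atoms each: N6-N4, N2-N3 and C1-C9. C8 now bears its methyl group, C1 and two nitrogens, and C5 bears its hydrogen, C9 and two nitrogens.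

Geometries from B3LYP-D3(BJ)/def2-SVP; on them electronic energies in the gas phase, barriers from the separated molecules. This step's barrier is 14.3 kcal/mol at B3LYP-D3(BJ)/def2-SVP and 18.2 kcal/mol at ωB97M-V/def2-TZVP: it moves by +3.9 kcal/mol. In its class 182 steps are computed alike, median move +4.5 kcal/mol; eight of ten of those steps lie between +3.6 kcal/mol and +5.9 kcal/mol: this step lies inside that span. For a next step of this class computed alike, add the class's median to its barrier at B3LYP-D3(BJ)/def2-SVP and allow 1.4 kcal/mol either way for the barrier at ωB97M-V/def2-TZVP: of the steps counted, eight of ten or more bear that out. Left as it stands, this step's 14.3 kcal/mol at B3LYP-D3(BJ)/def2-SVP lies 3.9 kcal/mol from its barrier at ωB97M-V/def2-TZVP; counting the median in, the sum is 18.8 kcal/mol, the distance 0.6 kcal/mol: within the allowance. This step is one of the 182 steps counted.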